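As drawn, `CC[C:7]#[N+:9][O-:6].O=C/[CH:1]=[CH:8]/Cl>>CC[C:7]1=[N:9][O:6][C@H:1](C=O)[C@H:8]1Cl` has an ethyl group on C7, a formyl group on C1 and a chlorine atom on C8. The step drawn here, read from left to right, is a 1,3-dipolar cycloaddition of a nitrile oxide to an alkene.

The nitrile oxide offers three reacting atoms in a row. C7 is joined by a triple bond to N9, which bears a formal positive charge, and N9 is joined by a single bond to O6, which bears a formal negative charge. The ethyl group is the one substituent of this chain, and O6 has no partner other than N9. The alkene offers two reacting atoms, C1 and C8, joined by a double bond, and each of them bears one hydrogen. The formyl group and the chlorine atom stand trans across that double bond. The two ends of the alkene carry different groups, and the reaction as drawn pairs the chlorine-bearing end with the carbon of the nitrile oxide and the formyl-bearing end with its oxygen. Neither reactant holds a ring as drawn.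

Two bonds form: C7-C8 and O6-C1. C7-N9 drops to a double bond, and C8-C1 drops to a single bond. N9-O6 is drawn as a single bond on both sides of the arrow. The product is new in its ring, closed through C7, N9, O6, C1 and C8, and it bears no formal charges. In that ring C7 keeps the ethyl group, C1 keeps the formyl group and C8 keeps the chlorine atom, and C1 and C8 are drawn with defined configuration. At the saddle point the reacting atoms form a ring of five atoms.

Both barriers count from the separated molecules, at B3LYP-D3(BJ)/def2-SVP in the gas phase, with geometries and harmonic frequencies of that level; in this class two molecules meet at the saddle point. Added here is the change in zero-point energy, the energy that a molecule's vibrations keep even at absolute zero. A correction of +1.0 kcal/mol leads from 6.2 kcal/mol in electronic energy to 7.2 kcal/mol with zero-point energy. Four in five of 1,460 counted reactions of the class show a correction from +0.2 kcal/mol to +1.2 kcal/mol, median +0.8 kcal/mol. What to try on a further reaction of the class: add 0.8 kcal/mol, allow a margin of 0.6 kcal/mol; at least four cases in five stayed inside that. For this reaction the sum is 7.0 kcal/mol, the computed barrier 7.2 kcal/mol: a gap of 0.2 kcal/mol, inside the margin.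

How often such an estimate holds was counted on some computed cases of the class; for further cases it may hold less often.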